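`C[C:2](=[O:8])[CH:5]=[C:9]=[O:3].CCC[CH:4]=[O:10]>>CCC[C@H:4]1[O:8][C:2](C)=[CH:5][C:9](=[O:3])[O:10]1`

`c1ccc([C:2]([CH:5]=[C:9]=[O:3])=[O:8])cc1.CCC[CH:4]=[O:10]>>CCC[C@H:4]1[O:8][C:2](c2ccccc2)=[CH:5][C:9](=[O:3])[O:10]1`

One class holds both reactions shown: taken from left to right as drawn, either one is a [4+2] cycloaddition of an alpha-oxoketene with a carbonyl compound to a 1,3-dioxin-4-one.

The single change between the two reactions is the group on C2: a methyl group in the methyl member, a phenyl group in the phenyl member. On the left-hand side of each reaction stand two separate molecules. One is the alpha-oxoketene, in which C2 carries the changed group and the carbonyl oxygen O8 and is joined to C5, a carbon with one hydrogen; C5 is joined in turn to the ketene carbon C9, which bears O3. The other is butanal, whose aldehyde carbon C4 bears O10. On the right-hand side stands a single molecule with a six-membered ring made up of C2, C5, C9, O10, C4 and O8, and with O3 outside the ring as the carbonyl oxygen on C9. In both members, the right-hand side has two bonds that the left-hand side lacks: O8-C4 forms and C9-O10 forms. No bond is gone outright. The double bonds O8-C2, C5-C9 and C4-O10 each drop to a single bond, and C2-C5 rises to a double bond. The changed group sits directly on an atom whose bonds change, on both sides: on the left-hand side C2 is a carbonyl carbon, and on the right-hand side C2 is a ring carbon bonded to O8 and doubly bonded to C5.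

Two reaction energies within 1.0 kcal/mol of each other are too close to call; otherwise the more negative one is named as the lower; at neither level is a structure relaxed again: reactants and products stand as optimised at B3LYP-D3(BJ)/def2-SVP; both reaction energies are defined alike: the difference between the separate, relaxed molecules of the two sides, with the left-hand side subtracted; the four reaction energies are electronic energies, computed for the gas phase. At M06-2X/def2-TZVP the methyl member shows a reaction energy of -33.7 kcal/mol, the phenyl member one of -34.8 kcal/mol: a difference of 1.1 kcal/mol, and the phenyl member lies lower. For the reaction energy at ωB97M-V/def2-TZVP the calculation returns -31.9 kcal/mol for the methyl member and -32.9 kcal/mol for the phenyl member; with a difference of 1.0 kcal/mol no lower member is named. Run the phenyl member's reaction forwards and the methyl member's backwards, on paper: the energy of that exchange is the phenyl member's reaction energy less the methyl member's. The shifts from M06-2X/def2-TZVP to ωB97M-V/def2-TZVP are +1.8 kcal/mol (the methyl member) and +1.9 kcal/mol (the phenyl member); the difference was -1.1 kcal/mol and becomes -1.0 kcal/mol: a change of 0.1 kcal/mol. Within the class (824 counted pairs from 468 reactions), this change of level shifts a reaction energy by 1.9 kcal/mol and the difference within a pair by 0.3 kcal/mol, median sizes; in eight pairs out of ten the difference changes by at most 0.5 kcal/mol; of 567 pairs with a lower member at M06-2X/def2-TZVP, that member is still the lower at ωB97M-V/def2-TZVP in 527, the other one in none, and the call is too close in 40; that count includes this pair. For one more pair from the class, no correction is applied: the difference at M06-2X/def2-TZVP is taken over at ωB97M-V/def2-TZVP, and eight times out of ten that misses by 0.5 kcal/mol or less; in 527 of the 567 ranked pairs the lower member stays the same; one reaction energy alone shifts by 1.9 kcal/mol in the median, at least double the 0.3 kcal/mol of a difference; the 0.5 kcal/mol reflects how the differences scatter, not how accurate either level is. This pair: a change of 0.1 kcal/mol in the difference, within the 0.5 kcal/mol that covers eight pairs in ten; and a ranking is possible at M06-2X/def2-TZVP (the phenyl member lower) but not at ωB97M-V/def2-TZVP.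

How often such an estimate holds was counted on some computed cases of the class; for further cases it may hold less often.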